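Bonds to make and break in `[CH:9]#[N+:6][CH2-:7].CC(=O)N[C:8](C)=[CH2:4]>>CC(=O)N[C@@:8]1(C)[CH2:7][N:6]=[CH:9][CH2:4]1`: C9-C4 and C7-C8 form, and no bond breaks. The step drawn here, read from left to right, is a 1,3-dipolar cycloaddition of a nitrile ylide to an alkene. The nitrile ylide is three heavy atoms in a row: C9 carries one hydrogen and a triple bond to N6, N6 carries a formal plus charge, and C7, the methylene end, carries a formal minus charge. The alkene has a terminal methylene carbon, C4, double-bonded to C8. C8 bears a methyl group and the nitrogen of an acetamide group, and that nitrogen has one hydrogen. C9-C4 joins the hydrogen-bearing end of the ylide to the terminal carbon of the alkene. C7-C8 joins the methylene end of the ylide to the substituted carbon of the alkene. C4-C8 drops to a single bond. The carbon-nitrogen triple bond at C9 appears in the product as a carbon-nitrogen double bond. The product is a neutral five-membered ring of C8, C7, N6, C9 and C4, with no formal charges, and C8 is drawn as a stereocentre with one configuration. Barriers are heights above the separated molecules; the barriers told here are electronic energies, all at B3LYP-D3(BJ)/def2-SVP; nothing was optimised in a solvent model: the gas-phase geometries are kept, and the energy in such a model is computed on them as they are. The barrier of this step is 7.0 kcal/mol in the gas phase, 8.7 kcal/mol in a conductor-like polarizable continuum model of toluene; the shift with the change of medium is +1.7 kcal/mol. With 166 steps of this class counted, the median of the shifts is +1.0 kcal/mol, and +0.5 kcal/mol to +1.5 kcal/mol is the span of eight in ten; this step is one of the counted; it lies above that span. If a further step of this class is in question, the barrier in the conductor-like model of toluene is estimated as the one in the gas phase plus 1.0 kcal/mol; the margin that goes with the estimate is 0.5 kcal/mol (so far does the span reach from its median); the margin speaks of the shift alone and leaves open whether the continuum model is right. Taking this step as the case, 7.0 kcal/mol plus 1.0 kcal/mol is 8.0 kcal/mol; in the conductor-like model of toluene the calculation finds 8.7 kcal/mol; the two lie 0.7 kcal/mol apart, outside the margin; the barrier in the gas phase, left as it is, lies 1.7 kcal/mol from the value computed in the conductor-like model of toluene.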